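Q: What has to be made and broken when this sulfine meets this alkene?

A: Starting from `CC(C)/[CH:6]=[S+:3]/[O-:1].C[C:9](c1ccco1)=[CH2:7]>>CC(C)[C@H:6]1[S:3][O:1][CH2:7][C@:9]1(C)c1ccco1`, the bonds to be made are C6-C9 and O1-C7. As drawn, from left to right, this step is a 1,3-dipolar cycloaddition of a sulfine (a thiocarbonyl oxide) to an alkene. This sulfine has two forms, and this step starts from the one with the larger group on carbon across from the oxygen; its barrier and reaction energy count from that form alone.

In the sulfine, C6 carries one hydrogen and an isopropyl group and is double-bonded to S3, which bears a formal positive charge. S3 is joined to O1, which bears a formal negative charge. The alkene has a methylene end at C7, double-bonded to C9, and C9 carries a methyl group and a furan ring, attached through the ring carbon next to the furan oxygen. Nothing is drawn as breaking outright: C6-S3 drops to a single bond, and C9-C7 drops to a single bond. In the product both formal charges are gone, and a five-membered ring runs through C6, S3, O1, C7 and C9. C9 now has four carbon neighbours: C6, C7, the methyl carbon and the furan carbon. C6 and C9 are both drawn as stereocentres, with a configuration given at each.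

Every barrier here is an electronic energy at B3LYP-D3(BJ)/def2-SVP; a solvent model enters by single points alone, on the geometries optimised in the gas phase; the zero of every barrier is the separated molecules. For this step the calculation gives a barrier of 9.5 kcal/mol in the gas phase and of 11.3 kcal/mol in a conductor-like polarizable continuum model of toluene; that makes a shift of +1.8 kcal/mol. Across the 492 steps counted in this class, a median shift of +1.3 kcal/mol is found, and a span of +0.7 kcal/mol to +1.9 kcal/mol for eight of ten; this step is one of the counted; it lies within that span. Turning to a further step of this class, its barrier in the gas phase plus 1.3 kcal/mol stands for the one in the conductor-like model of toluene, the margin being 0.6 kcal/mol, the span's greatest distance from the median; the margin is on the shift alone, not on how true the continuum model is. Carried out on this step, the rule gives 9.5 kcal/mol plus 1.3 kcal/mol, that is 10.8 kcal/mol, while the conductor-like model of toluene gives 11.3 kcal/mol; the two lie 0.5 kcal/mol apart, inside the margin; without the 1.3 kcal/mol of the rule the gap is 1.8 kcal/mol. A basis as small as def2-SVP describes oxidised sulfur poorly. B3LYP-D3(BJ)/def2-SVP puts this step's gas-phase barrier too low: on the same geometries ωB97M-V/def2-TZVP gives 21.5 kcal/mol.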